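The bonds we have to make and break stand in this drawing: `c1cc2c(nc(c[n:6]2)/C=C/C(=O)c2cccc(c2)N)cc1.[Br:9][CH2:2]C=C>>c1cccc2c1[n+:6]([CH2:2]C=C)cc(/C=C/C(c1cccc(N)c1)=O)n2.[Br-:9]`. On the left, N6 is a ring nitrogen of the substrate, and C2 is the methylene carbon of the allyl bromide, bonded to Br9. On the right, N6 carries a formal positive charge and is bonded to C2, and Br9 stands alone as bromide. So N6-C2 forms and C2-Br9 breaks. The change drawn is a displacement of halide from an alkyl halide by the ring nitrogen of a pyridine-type heteroarene.

Now, what do we write on the board when somebody asks for the barrier of this step? How high is it, in which kind of energy, and counted from what? Let us fix the terms: barriers count from the separated molecules, as gas-phase electronic energy, unless noted. The source of both geometries and energies is the neural network potential OrbMol v2. Our step has a barrier that comes to 31.1 kcal/mol above the separated molecules, in electronic energy. The path started from one starting conformer.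

Next we leave the bare electronic energy and go over to free energy. The treatment of low modes after Grimme places the entropy of each vibration between that of a harmonic oscillator and that of a free rotor, closer to the rotor the softer the vibration, while zero-point energy and enthalpy stay harmonic. With that treatment our step has a barrier that comes to 45.1 kcal/mol above the isolated molecules, in free energy (low modes after Grimme, 1 atm and 298 K). Free energy instead of electronic energy lifts the barrier from the separate molecules by 14.0 kcal/mol.

That leaves the count itself. Where does the zero lie for two partners: at the separated molecules, or at the minimum that they form with each other? Back in electronic energy, this step has a barrier that comes to 36.9 kcal/mol above the complex of the two partners, in electronic energy. The electronic barrier is 5.8 kcal/mol higher from the complex of the two partners than from the separated molecules. In free energy, we write down a barrier that comes to 38.0 kcal/mol above the complex of the two partners, in free energy. The potential was fitted to ωB97M-V with def2-TZVPD.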